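`C[C:9]1(C)[CH:2]=[CH:5][CH:1]=[CH:3][S:4]1>>C[C:9](C)=[CH:2]/[CH:5]=[CH:1]\[CH:3]=[S:4]`

`CCO[C:2]1=[CH:5][CH:1]=[CH:3][S:4][C:9]1(C)C>>CCO[C:2](/[CH:5]=[CH:1]\[CH:3]=[S:4])=[C:9](C)C`

The two reactions shown share their class: either one, taken from left to right as drawn, is a six-electron ring opening of a 2H-thiopyran, in which the bond from sulfur to the saturated ring carbon breaks, to an open-chain thiocarbonyl compound with a cis middle double bond.

One group separates the two reactions: C2 carries a hydrogen in the hydrogen member and an ethoxy group, bound through its oxygen, in the ethoxy member. On the left-hand side of each reaction stands a six-membered ring holding one sulfur and a saturated carbon with two methyl groups. Read round from sulfur, that ring runs S4, C3, C1, C5, C2, C9, and its two double bonds are C1-C3 and C2-C5. On the right-hand side stands an open chain with a thiocarbonyl sulfur at one end and the two methyl groups on C9 at the other. In both members, S4-C9 breaks. S4-C3, C5-C1 and C9-C2 each rise to a double bond, while C2-C5 and C1-C3 each drop to a single bond. The changed group stands on C2 on both sides, and C2 is itself an atom whose bonds change. On the left-hand side, C2 is next to C9, one end of the bond that breaks. On the right-hand side, C2 and C9 are the two ends of a double bond.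

Right-hand side less left-hand side, taken between the reactant and the product, each at its lowest located minimum: that is either member's reaction energy; the four reaction energies are electronic energies, computed at B3LYP-D3(BJ)/def2-SVP; the four numbers rest on the structures optimised in the gas phase; reaction energies are ranked with their signs, the more negative being the lower, and not ranked at 1.0 kcal/mol or less apart.

The hydrogen member's reaction energy in the gas phase amounts to 10.9 kcal/mol, the ethoxy member's to 17.0 kcal/mol; the hydrogen member's reaction energy is the lower of the two, by 6.1 kcal/mol.

The reaction energies in a conductor-like polarizable continuum model of acetonitrile are 8.2 kcal/mol (the hydrogen member) and 15.1 kcal/mol (the ethoxy member); the two differ by 6.9 kcal/mol, with the hydrogen member the lower.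

Subtracting the hydrogen member's reaction energy from the ethoxy member's gives the energy of a formal exchange: the ethoxy member's reaction forwards, the hydrogen member's backwards.

On going from the gas phase to the conductor-like model of acetonitrile the reaction energy of the hydrogen member shifts by -2.7 kcal/mol, the one of the ethoxy member by -1.9 kcal/mol: the difference goes from +6.1 kcal/mol to +6.9 kcal/mol, a change of 0.8 kcal/mol.

In this class, where 222 pairs of 205 reactions are counted, 0.6 kcal/mol is the median size of a difference's change, 1.5 kcal/mol that of a reaction energy's shift; in eight pairs out of ten the change is 1.3 kcal/mol or less; a lower member can be named in the gas phase in 181 pairs: in the conductor-like model of acetonitrile the same member is lower in 173, the other in none, and the call is too close in 8; this pair is part of that count.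

In the case of one more pair from this class, the difference in the gas phase is kept as the estimate in the conductor-like model of acetonitrile, with 1.3 kcal/mol either way covering eight cases out of ten; the ranking is kept in 173 of 181 ranked pairs; single reaction energies are shifted at least twice as much, 1.5 kcal/mol against 0.6 kcal/mol in the median; agreement between the two settings is counted; the accuracy of the continuum model is a separate matter.

In this pair the difference changes by 0.8 kcal/mol, within the rule's 1.3 kcal/mol; and the hydrogen member keeps the lower reaction energy from the gas phase to the conductor-like model of acetonitrile.

How often such an estimate holds was counted on some computed cases of the class; for further cases it may hold less often.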